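Picture what the forecaster had on the desk: two drawn molecules, the product, the bonds that change, and the question. What was missing? Every energy, every length, every bond order. Start where it started, with the reaction itself, `COC(=O)[CH:6]=[N+:7]=[N-:1].COC[CH:5]=[CH2:9]>>COC[C@@H:5]1[C@@H:6](C(=O)OC)[N:7]=[N:1][CH2:9]1`. To fix the names, partner A is `COC(=O)[CH:6]=[N+:7]=[N-:1]`, which bears N1, C6 and N7, and partner B is `[CH2:9]=[CH:5]COC`, which bears C5 and C9. C6 carries the ester group, and C5 carries the methoxymethyl group, while C9 is the methylene end of the alkene. C6-C5 forms and N1-C9 forms, so a ring closes in the product, holding three carbon atoms and two nitrogen atoms.

How did the reasoning go from there? The forecaster reasoned that the methoxymethyl group does little to tune the alkene electronically. It thought the two molecules would therefore be a poor electronic match, and it expected a barrier toward the upper end for cycloadditions of diazo esters. On the two new bonds, the forecaster expected unequal lengths at the saddle point. It reasoned that the carbon-carbon contact joins the more polarizable centres and should be the shorter one, although the methoxymethyl group might push C5 somewhat away from C6. The nitrogen-carbon contact to the terminal carbon was expected to be the longer of the two. And the position of the saddle point? The forecaster argued that trading two pi bonds for two sigma bonds should release much energy, which would pull the transition state toward the reactant side. It judged that the forming distances would still be too short for that label, and its guess was a central transition state.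

Now turn to the optimised saddle point, where the reacting atoms form a ring of five atoms, with the ester carbonyl group in the s-trans arrangement relative to the reacting C6-N7 double bond. Take the carbon-carbon contact: the structure has C6-C5 measuring 2.20 Å at the transition state. The forecast of 2.28 Å for C6-C5 is 0.08 Å longer than the calculated value and counts as a hit. What of the contact to nitrogen? There you find N1-C9 measuring 2.20 Å. On that distance, the forecast of 2.40 Å for N1-C9 is 0.20 Å longer than the calculated value.

Lengths tell you where the atoms are; how far has the bonding come? One convention is needed here: by bond order is meant the Wiberg bond order in the IAO basis, by charge the IAO charge, at B3LYP-D3(BJ)/def2-SVP. With it in hand, C6-C5 has made 37% of its change in bond order at the transition state, and N1-C9 has made 36% of its change in bond order. As to where the saddle point lies on the path, the blind forecast that the transition state would be central does not hold: the transition state is early.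

That leaves the height of the climb. Another convention applies: unless something else is named, an energy here is an electronic energy at ωB97M-V/def2-TZVP on geometries from B3LYP-D3(BJ)/def2-SVP in the gas phase, and a barrier is counted from the complex of the two partners. The calculation arrives at a barrier in electronic energy above the complex of the two partners at ωB97M-V/def2-TZVP//B3LYP-D3(BJ)/def2-SVP in the gas phase that comes to 23.0 kcal/mol. The blind forecast of 22.0 kcal/mol for the barrier in electronic energy above the complex of the two partners at ωB97M-V/def2-TZVP//B3LYP-D3(BJ)/def2-SVP in the gas phase lies 1.0 kcal/mol under the calculated value and counts as a hit.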